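How close can someone come to this step's barrier and transition state from the drawn structures alone?

Let us begin with what the forecaster had to work from, and what it lacked. It had the two structures, the bonds that change, the level and the medium. It had no number of the calculation: no energy, no distance, no charge. You can put yourself in the same position, so take the drawing first and the numbers later. The reaction as drawn is `CC[N-:2]/[N+:6](C)=[N:4]/C.CO[C:9]#[CH:8]>>CC[N:2]1[N:6](C)[N:4](C)[CH:8]=[C:9]1OC`. As drawn, from left to right, this step is a 1,3-dipolar cycloaddition of an azimine to an alkyne. Partner A is `CC[N-:2]/[N+:6](C)=[N:4]/C`, which bears N2, N4 and N6, and partner B is `[CH:8]#[C:9]OC`, which bears C8 and C9.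

Before any energy, be sure you can find every atom in that drawing. In partner A the three nitrogens form a chain with N6 in the middle. N2 at one end bears an ethyl group and the formal negative charge, N6 bears a methyl group and the formal positive charge, and N4 at the other end bears a methyl group. In partner B the methoxy group stands on C9, while C8 carries a hydrogen. Two bonds form, N4-C8 and N2-C9, and a ring of five atoms closes. N4-N6, drawn double, drops to a single bond, and C8-C9, drawn triple, drops to a double bond.

Now follow the reasoning from the structures. From that drawing the forecaster reasoned that N2, the anionic end, would be the most nucleophilic atom of the dipole. It reasoned that the methoxy group would push electron density onto C8 and leave C9 as the electrophilic end. It expected N2-C9 to be distinctly the shorter of the two forming bonds at the transition state. N4-C8 was expected to stay the longer one, with the nucleophilic C8 approaching the less electron-deficient N4. The forecaster thought that the dipole would have a high-lying filled orbital, but it also thought that partner B would be electron-rich. It reasoned that the orbital match would be less than ideal. It argued that bending the alkyne would add some distortion cost. The forecaster concluded that the barrier from the complex would not be tiny. Finally, the forecaster judged that the forming bonds would be moderately long and that the ring would be far from closed. It concluded that the transition state should be central.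

Now to the calculation, one item at a time. What follows is electronic energy at ωB97M-V/def2-TZVP on geometries from B3LYP-D3(BJ)/def2-SVP in the gas phase wherever nothing else is named, with each barrier counted from the complex of the two partners. The frontier orbitals of the pair come first: the gap from the HOMO of partner A to the LUMO of partner B at B3LYP-D3(BJ)/def2-SVP, 6.9 eV, is larger than the gap from the HOMO of partner B to the LUMO of partner A at B3LYP-D3(BJ)/def2-SVP, 6.0 eV. Next is the height of the barrier: on the geometries optimised at B3LYP-D3(BJ)/def2-SVP, the saddle point's and those of the minima on both sides, the barrier in electronic energy above the complex of the two partners in the gas phase comes to 20.3 kcal/mol at B3LYP-D3(BJ)/def2-SVP, 20.6 kcal/mol at M06-2X/6-31G(d), 18.8 kcal/mol at PBE0-D3(BJ)/def2-SVP, 20.9 kcal/mol at PBE0-D3(BJ)/def2-TZVP and 23.2 kcal/mol at ωB97M-V/def2-TZVP. The blind forecast of 13.0 kcal/mol for the barrier in electronic energy above the complex of the two partners at ωB97M-V/def2-TZVP//B3LYP-D3(BJ)/def2-SVP in the gas phase came out 10.2 kcal/mol too low. For the step as a whole the calculation has a reaction energy in electronic energy between the minima at the two ends of the path at ωB97M-V/def2-TZVP//B3LYP-D3(BJ)/def2-SVP in the gas phase that comes to -50.0 kcal/mol.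

Next comes the geometry of the saddle point, one forming bond at a time. The optimised structure has an N4-C8 distance of 2.15 Å at the transition state. The forecast of 2.45 Å for N4-C8 came out 0.30 Å too long. At the N2 end it has an N2-C9 distance of 2.24 Å. The forecast of 2.15 Å for N2-C9 came out 0.09 Å too short, which counts as a hit. Placed side by side, N4-C8 at the transition state, 2.15 Å, is shorter than N2-C9, 2.24 Å. The forecast that N2-C9 would be distinctly the shorter of the two does not hold. For scale, the closed ring has an N4-C8 distance of 1.42 Å at the product end of the path and an N2-C9 distance of 1.44 Å.

How far have these bonds come, then? The charges are IAO charges and the bond orders are of Wiberg's kind, in the IAO basis, at B3LYP-D3(BJ)/def2-SVP. The saddle point carries a bond order of 0.34 for N4-C8 at the transition state and a bond order of 0.29 for N2-C9. The bonds already present in the partners stand at a bond order of 1.31 for N4-N6, a bond order of 1.29 for N2-N6 and a bond order of 2.39 for C8-C9.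

The next thing to look at is charge, atom by atom and then partner by partner. The two outer nitrogens start as N4 with a charge of -0.33 e at the reactant end of the path and N2 with a charge of -0.33 e. The saddle point has N4 with a charge of -0.23 e at the transition state and N2 with a charge of -0.29 e. Partner A has given up 0.06 e of charge at the transition state, and partner B has taken up 0.06 e of charge at the transition state.

One last question remains: where on the path does this structure stand? The path runs in one stage, and along the path N4-C8 and N2-C9 change together. The structure has a synchronicity of 0.96 at the transition state, and N4-C8 and N2-C9 are about equally far along at the transition state. N4-C8 stands at 32% of its change in bond order at the transition state, and N2-C9 stands at 29% of its change in bond order. The two forming bonds have made 31% of their change in bond order on average. The blind forecast that the transition state would be central does not hold: the transition state is early.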